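`N#CCC[CH2:1][c:8]1[n:3][o:4][c:7](=O)[o:9]1`

A: Start with the drawn reactant. C8 is a ring carbon and carries the chain through its methylene end, C1, and a cyano group closes that chain. In the ring, C8 is bonded to N3 and O9. N3 is bonded to O4, and O4 and O9 are both joined to C7, which bears a carbonyl oxygen outside the ring. The ring has five atoms.

B: And the whole step as drawn?

A: As drawn, the step is `N#CCC[CH2:1][c:8]1[n:3][o:4][c:7](=O)[o:9]1>>N#CCC[CH2:1][N:3]=[C:8]=[O:9].O=[C:7]=[O:4]`.

B: As drawn, from left to right, this step is a loss of carbon dioxide from a dioxazolone to an isocyanate (the Lossen type).

A: So C1-N3 forms, while C1-C8, N3-O4 and C7-O9 break. C8-O9 and O4-C7 each rise to a double bond. C7 leaves with O4 and its carbonyl oxygen as carbon dioxide.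

B: What would one expect from the structures alone, with no calculation at hand?

A: The forecaster reasoned that N3-O4 was the weakest link of the ring. It expected N3-O4 to stretch first and C7-O9 to go next. The forecaster thought that carbon dioxide would then leave with little resistance. The shift of C1 to N3 should come last, behind the saddle point. That would make one saddle with two stages, ring opening and then migration.

B: And the position of the saddle, and its height?

A: The forecaster judged the driving force to be large, so the saddle should sit early. The forecaster reasoned that such rings would need heating but not harsh conditions, and it guessed a barrier height from that.

B: Then to the calculation. Energies are given in electronic energy at B3LYP-D3(BJ)/def2-SVP in the gas phase, unless something else is named, and a barrier is counted from the minimum at the reactant end of the path. By bond order is meant the Wiberg bond order in the IAO basis, by charge the IAO charge. What do C1-N3, C1-C8, N3-O4 and C7-O9 look like at the first point of the stretch?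

A: 1% into the stretch of the path in which the bonds change, the electronic energy at B3LYP-D3(BJ)/def2-SVP in the gas phase stands at 7.1 kcal/mol above the minimum at the reactant end of the path; C1-N3 is 2.41 Å long (bond order 0.01), C1-C8 is 1.51 Å long (1.00), N3-O4 is 1.45 Å long (0.95), C7-O9 is 1.55 Å long (0.80).

B: Where does the transition state lie?

A: The transition state lies at 41% of the stretch of the path in which the bonds change. The climb there amounts to a 38.5 kcal/mol barrier in electronic energy above the minimum at the reactant end of the path at B3LYP-D3(BJ)/def2-SVP in the gas phase. Beside it stands a 41.9 kcal/mol barrier in electronic energy above the minimum at the reactant end of the path at ωB97M-V/def2-TZVP//B3LYP-D3(BJ)/def2-SVP in the gas phase. The blind forecast of 30.0 kcal/mol for the barrier in electronic energy above the minimum at the reactant end of the path at B3LYP-D3(BJ)/def2-SVP in the gas phase came out 8.5 kcal/mol too low. Its place on the path: the blind forecast that the transition state would be early does not hold: judged by how far the bond changes have come, the transition state is central.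

B: Do the bonds change together or one after the other?

A: Along the path C7-O9 changes before C1-N3, and along the path N3-O4 changes before C1-C8. The blind forecast that N3-O4 would change before C7-O9 along the path stays open: the calculation does not settle it. For the shape of the path, the forecast that the path would run in two stages does not hold: the path has a single stage.

B: And C1-N3 with C1-C8 at the close of the stretch?

A: 99% into the stretch of the path in which the bonds change, the electronic energy at B3LYP-D3(BJ)/def2-SVP in the gas phase stands at 13.9 kcal/mol below the minimum at the reactant end of the path; C1-N3 is 1.54 Å long (bond order 0.86), C1-C8 is 2.05 Å long (0.08), N3-O4 is 2.75 Å long (0.00), C7-O9 is 2.60 Å long (0.01). At 99% of that stretch the path is not yet at its end: the energy there lies 30.6 kcal/mol above the minimum at the product end of the path. The calculation gives a reaction energy of -44.5 kcal/mol in electronic energy between the minima at the two ends of the path at B3LYP-D3(BJ)/def2-SVP in the gas phase.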